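Let us take the bookkeeping of bonds as our starting point. Between `Br[C:3]([CH:5]=[CH2:1])=[CH2:4]` and `O=C1C=C(Cl)C(=O)[CH:2]=[CH:9]1`, C1-C2 forms and C4-C9 forms. Inside the bromodiene, C1-C5 drops to a single bond and C3-C4 drops to a single bond, while C5-C3 rises to a double bond. In the chloroquinone, C2-C9 drops to a single bond. You can read the result straight from the drawing: `O=C1C=C(Cl)C(=O)[C@H:2]2[CH2:1][CH:5]=[C:3](Br)[CH2:4][C@@H:9]12`, in which a new six-membered carbocycle shares the C2-C9 edge with the old ring. At the saddle point the reacting atoms form a ring of six, and the approach is endo.

Now, how high is the barrier? Before you answer, ask yourself: which barrier? One saddle point can be quoted in several kinds of energy, and every figure is correct. A convention comes ahead of any figure: what follows is electronic energy at ωB97M-V/def2-TZVP on geometries from B3LYP-D3(BJ)/def2-SVP in the gas phase wherever nothing else is named, with each barrier counted from the separated molecules.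

For this saddle point the calculation finds a barrier in electronic energy above the separated molecules at ωB97M-V/def2-TZVP//B3LYP-D3(BJ)/def2-SVP in the gas phase that comes to 12.9 kcal/mol. What does the vibrational ground state do to it? Here going from electronic energy to electronic energy with zero-point energy at B3LYP-D3(BJ)/def2-SVP in the gas phase raises the barrier, counted from the separated molecules, by 1.6 kcal/mol. And the thermal terms of the enthalpy? You see that going from electronic energy to enthalpy at B3LYP-D3(BJ)/def2-SVP in the gas phase moves the barrier, counted from the separated molecules, by 0.9 kcal/mol, which counts as about the same.

Next comes the free energy. The free energy of activation is the difference in free energy between the transition state and its reference state at a chosen temperature and standard state. As for our saddle point, going from electronic energy to free energy (harmonic, 1 atm) at B3LYP-D3(BJ)/def2-SVP in the gas phase raises the barrier, counted from the separated molecules, by 15.4 kcal/mol. You then quote a barrier in free energy (harmonic, 1 atm) above the separated molecules at ωB97M-V/def2-TZVP//B3LYP-D3(BJ)/def2-SVP in the gas phase that comes to 28.3 kcal/mol.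

How are the softest vibrations handled? With the other treatment the computed value is a barrier in free energy (low modes after Grimme, 1 atm) above the separated molecules at ωB97M-V/def2-TZVP//B3LYP-D3(BJ)/def2-SVP in the gas phase that comes to 29.1 kcal/mol. One choice is still open, the standard state. With that choice changed, the same saddle point carries a barrier in free energy (low modes after Grimme, 1 M) above the separated molecules at ωB97M-V/def2-TZVP//B3LYP-D3(BJ)/def2-SVP in the gas phase that comes to 27.2 kcal/mol.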